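Two bonds have to be made in `N#CC[N:1]=[N+:8]=[N-:4].[CH:6]#[CH:2]>>N#CC[n:1]1[n:8][n:4][cH:2][cH:6]1`: N1-C6 and N4-C2. The step drawn here, read from left to right, is a 1,3-dipolar cycloaddition of an azide to an alkyne. Nothing has to be broken outright. N1-N8 and N8-N4, the double bonds in the azide, and C6-C2, the triple bond of the alkyne, stay in place and are drawn with a reduced order, as aromatic bonds, in the product.

The azide `N#CC[N:1]=[N+:8]=[N-:4]` is a chain of three nitrogens. N1, at one end of the chain, carries a cyanomethyl group: a methylene carbon that holds the cyano group. The atoms of that group carry no labels, and their bonds are drawn alike on both sides of the arrow. N8, the central nitrogen, bears the formal positive charge. N4, at the other end, bears the formal negative charge and has no substituent. N1 and N4 are the two ends that take up new bonds, and N8 takes up none.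

The alkyne `[CH:6]#[CH:2]` is acetylene: C6 and C2 are joined by the triple bond, and each carries one hydrogen and nothing else. The two alkyne carbons bear the same substituent, so the two ways of pairing them with N1 and N4 lead to one drawn product. Here C6 goes to N1 and C2 to N4.

The product `N#CC[n:1]1[cH:6][cH:2][n:4][n:8]1` holds a new five-membered ring of N1, N8, N4, C2 and C6. N1 now bears the cyanomethyl group, C6 and C2 each keep their hydrogen, and the formal charges of the azide are gone from the drawing.

The geometries come from B3LYP-D3(BJ)/def2-SVP; the barriers, electronic energies in the gas phase, count from the separated molecules. At B3LYP-D3(BJ)/def2-SVP this step's barrier is 12.8 kcal/mol, at ωB97M-V/def2-TZVP 18.6 kcal/mol: a move by +5.8 kcal/mol. Its class, 125 steps computed alike, has a median of +5.8 kcal/mol for that change, with eight of ten from +5.1 kcal/mol to +6.7 kcal/mol: this step lies inside that span. For a next step of this class computed alike: add the class's median to the barrier at B3LYP-D3(BJ)/def2-SVP and allow for 0.9 kcal/mol: so near the sum came to the barrier at ωB97M-V/def2-TZVP in eight of ten or more of these steps. Held against this step: the sum, 18.6 kcal/mol, lies 0.0 kcal/mol from the barrier at ωB97M-V/def2-TZVP, 18.6 kcal/mol: inside the allowance.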